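Let us begin with what the forecaster could see: the structures, the two bonds that change, the level and the medium. It could see no number from the calculation, so the height of the step and the lengths of the two bonds at the transition state were hidden from it. We write the reaction on the board as drawn: `C1CC2(CCC1(CCC)CCC)C[N:1](CC2)CCN(C)C.[CH3:8][Cl:5]>>CCCC1(CCC)CCC2(CC1)CC[N@@+:1](CCN(C)C)([CH3:8])C2.[Cl-:5]`. As drawn, the step is an SN2 attack on an alkyl halide by a tertiary amine. N1 is a ring nitrogen of the spiro skeleton, and it carries a side chain that ends in a second tertiary amine. The two propyl groups stand on one carbon of the other ring. The partner is chloromethane, so C8 is a methyl carbon bearing Cl5. Between the two sides, N1-C8 forms and C8-Cl5 breaks.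

Now the forecaster's reasoning, as we would retell it to a colleague. The forecaster reasoned that charge separation would be costly here. It thought that only the molecule itself could stabilise the departing chloride. The forecaster argued that a tertiary amine would be strongly nucleophilic and polarisable, and that its alkyl groups would spread the positive charge. The forecaster assumed that the tied-back ring would keep the lone pair on N1 exposed. The forecaster thought that the second amine of the side chain might stabilise the developing ammonium charge through space. The forecaster concluded that these features would offset part of the cost of charge separation. The forecaster pictured a late transition state. It expected C8-Cl5 to be stretched well beyond its normal length. It expected N1-C8 to be fairly short but longer than in the product.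

With that on the board, we can ask how high the step stands. The origin of both energies and geometries is OrbMol v2 (a neural network potential). The zero is the partners' complex, in gas-phase electronic energy, where nothing else is named. The calculation gives this step a barrier of 25.8 kcal/mol. The blind guess of 23.0 kcal/mol for the barrier proved 2.8 kcal/mol too low. The path was traced from one initial conformer.

Next we turn to the bonds themselves. GFN2-xTB supplied charges and Wiberg bond orders. Across the two changing bonds we find an N1-C8 bond order of 0.43 in the transition structure beside a C8-Cl5 bond order of 0.50. Our two anchors for the lengths are C8-Cl5 measuring 1.79 Å at the path's start and N1-C8 measuring 1.50 Å at the path's product end. For the forming bond, the computed saddle point shows N1-C8 of length 1.94 Å in the transition structure. The guess of 2.00 Å for N1-C8 proved 0.06 Å too long. For the breaking bond, we read C8-Cl5 measuring 2.32 Å in the transition state. The forecast of 2.38 Å for C8-Cl5 came out 0.06 Å too long. The potential was built to copy ωB97M-V with def2-TZVPD.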